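Of the four bonds this step has to change, which have really moved by the saddle point, and which are still waiting?

The step as drawn: `C[Se:1]c1c(F)c(F)c(F)c(F)c1F.FC(F)(F)[C:2](=[O:8])[O:7][OH:3]>>C[Se@:1](c1c(F)c(F)c(F)c(F)c1F)=[O:3].FC(F)(F)[C:2]([OH:8])=[O:7]`. As drawn, from left to right, this step is an oxidation of a selenide to the selenoxide by a peracid. Partner A is `C[Se:1]c1c(F)c(F)c(F)c(F)c1F`, which bears Se1, and partner B is `[O:8]=[C:2]([O:7][OH:3])C(F)(F)F`, which bears C2, O3, H3, O7 and O8.

Reading the drawing first. Se1 carries a methyl group and a ring with five fluorines. In partner B, C2 carries the trifluoromethyl group, the carbonyl oxygen O8 and O7, and O7 is joined to O3, which holds H3. O3 has to end up on Se1: Se1-O3 forms and O3-O7 breaks. H3 has to move from O3 to O8: O3-H3 breaks and H3-O8 forms. In the drawn product, C2-O8 drops to a single bond and O7-C2 rises to a double bond.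

Two transfers hang on one oxygen. Does O3 give up H3 while it bonds to Se1, or does the hydrogen move in a separate stage, with an intermediate in between? The path runs in one stage.

So what does the one saddle point look like? The optimised structure has 2.29 Å for Se1-O3 and 1.79 Å for H3-O8 and 0.99 Å for O3-H3 and 1.78 Å for O3-O7 at the transition state. Going back to the reactant end, partner B has O3-O7 at 1.43 Å at the reactant end of the path and O3-H3 at 0.99 Å. The product end has Se1-O3 at 1.67 Å at the product end of the path and H3-O8 at 1.03 Å.

A note before counting progress: charges are IAO charges and bond orders are Wiberg bond orders in the IAO basis, at B3LYP-D3(BJ)/def2-SVP. How far has each bond come? Se1-O3 has made 32% of its change in bond order at the transition state, and O3-O7 has made 43% of its change in bond order. On the hydrogen side, H3-O8 has made 14% of its change in bond order, and O3-H3 has made 4% of its change in bond order. On average the four forming and breaking bonds stand at 24% of their change in bond order. The saddle point is early. As for the sequence, along the path O3-H3 lags behind O3-O7, and along the path H3-O8 and O3-H3 change together.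

Which partner gives electrons? Partner A has given up 0.41 e of charge at the transition state, and partner B has taken up 0.41 e of charge at the transition state. The selenium centre goes from Se1 with a charge of 0.25 e at the reactant end of the path to Se1 with a charge of 0.52 e at the transition state. On the orbital side, the gap from the HOMO of partner B to the LUMO of partner A at B3LYP-D3(BJ)/def2-SVP, 7.3 eV, is larger than the gap from the HOMO of partner A to the LUMO of partner B at B3LYP-D3(BJ)/def2-SVP, 4.7 eV.

Now, how high is the climb? What follows is electronic energy at PBE0-D3(BJ)/def2-TZVP on geometries from B3LYP-D3(BJ)/def2-SVP in the gas phase, with each barrier counted from the separated molecules, wherever nothing else is named. In the calculation, on the geometries optimised at B3LYP-D3(BJ)/def2-SVP, the saddle point's and those of the minima on both sides, the barrier in electronic energy above the separated molecules in the gas phase comes to 3.7 kcal/mol at B3LYP/6-31G(d), 14.0 kcal/mol at M06-2X/def2-TZVP, 11.1 kcal/mol at ωB97M-V/def2-TZVP and 5.0 kcal/mol at PBE0-D3(BJ)/def2-TZVP.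

What does it cost to bend each partner into shape? Partner A asks for 0.4 kcal/mol of electronic energy to distort partner A into its transition-state shape at B3LYP-D3(BJ)/def2-SVP in the gas phase. Partner B asks for 20.4 kcal/mol of electronic energy to distort partner B into its transition-state shape at B3LYP-D3(BJ)/def2-SVP in the gas phase. Against these stands an electronic interaction energy of -20.8 kcal/mol between the two distorted partners at the transition state at B3LYP-D3(BJ)/def2-SVP in the gas phase.

And where does the step end? The computed result is a -29.6 kcal/mol reaction energy between the separate, relaxed molecules of the two sides, in electronic energy at PBE0-D3(BJ)/def2-TZVP//B3LYP-D3(BJ)/def2-SVP in the gas phase.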